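One bond has to be made and one broken in `NC(N)=[N+:2]([O-:4])[CH3:6]>>NC(N)=[N:2][O:4][CH3:6]`: C6-O4 forms, C6-N2 breaks. In this step a carbon-oxygen bond forms and a carbon-nitrogen bond breaks; the steps of its class, steps that start from one molecule, taken from a public data set and computed anew, all share this pattern of bonds between the same elements. The sorting looks at the changing bonds and at which of them share an atom, at nothing beyond in the molecule; the members hold up to 10 non-hydrogen atoms.

The reactant has six non-hydrogen atoms and no ring. N2 stands at its centre with three neighbours: the methyl carbon C6, the oxygen O4, and a carbon that carries two amino groups. N2 is joined to that carbon by a double bond and bears a formal positive charge. O4 is terminal, bonded to N2 alone, and bears a formal negative charge, which leaves the molecule neutral overall. C6 carries three hydrogens, and N2 is its one non-hydrogen neighbour. Each amino nitrogen carries two hydrogens, and neither of these nitrogens has a label. The group that changes place is the methyl group on C6, and its two positions, N2 and O4, are directly bonded to each other. In the product, the new bond C6-O4 makes O4 a link between the methyl carbon and N2, and N2 now has two neighbours. Both N2 and O4 are formally neutral in this structure.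

On geometries from B3LYP-D3(BJ)/def2-SVP throughout: electronic energies in the gas phase, with barriers from the minimum at the reactant end of the path. This step's barrier reads 67.2 kcal/mol at B3LYP/def2-SVP and 67.6 kcal/mol at B3LYP-D3(BJ)/def2-SVP, a move by +0.4 kcal/mol. For that change the class's median is +0.8 kcal/mol over 145 steps computed alike; eight of ten lie between +0.2 kcal/mol and +1.2 kcal/mol; this step lies inside that span. For a next step computed alike expect the barrier at B3LYP-D3(BJ)/def2-SVP within 0.6 kcal/mol of its barrier at B3LYP/def2-SVP plus the class's median: eight of ten or more of the counted steps lay inside. Left as it stands, this step's 67.2 kcal/mol at B3LYP/def2-SVP lies 0.4 kcal/mol from its barrier at B3LYP-D3(BJ)/def2-SVP; with the median added the sum reads 68.0 kcal/mol and misses by 0.4 kcal/mol: within the allowance. This step is one of the 145 steps counted.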